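`C1COC(C[C:6](=[O+:4][O-:5])[CH2:2]C2OCCO2)O1`

Which of the bonds H2-O5 and H2-C2 is made and which is broken in `C1COC(C[C:6](=[O+:4][O-:5])[CH2:2]C2OCCO2)O1>>C1COC(C/[C:6]([O:4][OH:5])=[CH:2]\C2OCCO2)O1`? The step drawn here, read from left to right, is a 1,4-shift of a hydrogen from the syn alkyl group of a carbonyl oxide to its end oxygen. H2-O5 forms and H2-C2 breaks, in the same step, and H2 is the one atom that changes its partner.

The reactant, `[O-:5][O+:4]=[C:6](CC1OCCO1)[CH2:2]C1OCCO1`, is a neutral molecule with two formal charges. O4 carries the positive charge and is double-bonded to C6; O5 carries the negative charge and is singly bonded to O4. C6 has two carbon neighbours, C2 and an unlabelled carbon, and each of these two is a methylene carbon holding a dioxolane ring. Each dioxolane is a five-membered ring of three carbons and two oxygens, attached through the carbon that stands between its two oxygens. C2 carries H2, one further hydrogen and its ring. The chain of bonds from C2 to O5 runs through C6 and O4, and it is open in the reactant.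

The product, `[OH:5][O:4]/[C:6](=[CH:2]/C1OCCO1)CC1OCCO1`, is a hydroperoxide and carries no formal charges. C2-C6 rises to a double bond and C6-O4 drops to a single bond. O5 now bears the former H2, O4 links O5 to C6, and C2 bears one hydrogen beside its ring.

Both barriers are electronic energies in the gas phase, counted from the reactant at its lowest located minimum, on geometries from B3LYP-D3(BJ)/def2-SVP. The barrier of this step: 15.8 kcal/mol at B3LYP-D3(BJ)/def2-SVP; 15.5 kcal/mol at B3LYP-D3(BJ)/def2-TZVP; the move, -0.3 kcal/mol. In its class 63 steps are computed alike, median move +1.4 kcal/mol; eight of ten moves range from +0.6 kcal/mol to +1.8 kcal/mol: this step lies under the lower end of that span. Take what B3LYP-D3(BJ)/def2-SVP gives for the barrier of a next step computed alike, add the class's median, and the result estimates the B3LYP-D3(BJ)/def2-TZVP barrier within an allowance of 0.8 kcal/mol: for eight of ten or more of the counted steps the allowance was enough. By themselves this step's two barriers differ by 0.3 kcal/mol; after the median is added the sum, 17.2 kcal/mol, stands 1.7 kcal/mol away, outside the allowance; for this one step adding the median widens the miss. This step belongs to the 63 steps counted.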